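`C[N-:2][N+:1]#[C:3]c1ccc(F)cc1.FC(F)(F)OC[C:5]#[CH:7]`

Note to self: a methyl group on N2, a para-fluorophenyl ring on C3, a hydrogen on C7, and on C5 a methylene carrying the trifluoromethoxy group, all read off `C[N-:2][N+:1]#[C:3]c1ccc(F)cc1.FC(F)(F)OC[C:5]#[CH:7]>>C[n:2]1[n:1][c:3](-c2ccc(F)cc2)[cH:7][c:5]1COC(F)(F)F`.

As drawn, from left to right, this step is a 1,3-dipolar cycloaddition of a nitrile imine to an alkyne.

The nitrile imine is `C[N-:2][N+:1]#[C:3]c1ccc(F)cc1`. N2 bears a formal negative charge and stands next to N1, which bears a formal positive charge, and C3-N1 is drawn as a triple bond. The alkyne is `[CH:7]#[C:5]COC(F)(F)F`, with C7-C5 as its triple bond. C7 is the end carbon and C5 the inner one, joined to the methylene, whose oxygen carries the trifluoromethyl group.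

The right side holds one molecule, `C[n:2]1[n:1][c:3](-c2ccc(F)cc2)[cH:7][c:5]1COC(F)(F)F`, a pyrazole: a five-membered ring of two nitrogens and three carbons, with no formal charges. Two bonds form, C3-C7 and N2-C5, each joining one end of the nitrile imine unit to one alkyne carbon. No drawn bond breaks. The triple bonds are gone as drawn: C3-N1 and C7-C5 are ring bonds on the right. Around the ring the atoms run N2, N1, C3, C7, C5, and C5 closes back to N2. The methyl group on N2 and the methylene on C5 stand on neighbouring ring atoms, while C7, with its hydrogen, lies between C5 and the fluorophenyl-bearing C3.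

A reaction energy is the difference between the separate, relaxed molecules of the two sides; electronic energies in the gas phase are used throughout; one set of geometries, optimised at B3LYP-D3(BJ)/def2-SVP, serves both levels.

For this step the calculation gives a reaction energy of -113.8 kcal/mol at M06-2X/def2-TZVP and of -117.5 kcal/mol at ωB97M-V/def2-TZVP, a shift of -3.7 kcal/mol.

Over 384 counted steps of this class, the median shift is -4.0 kcal/mol, with eight of ten between -5.1 kcal/mol and -3.1 kcal/mol; among those counted, this step lies inside that span.

With a further step of this class in hand, the reaction energy at ωB97M-V/def2-TZVP is estimated as the one at M06-2X/def2-TZVP less 4.0 kcal/mol; the margin is 1.1 kcal/mol, as far as that span reaches from the median; such a margin covers the move from one level to the other and says nothing of the error left at the second.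

This step by the rule: -113.8 kcal/mol less 4.0 kcal/mol comes to -117.8 kcal/mol, where ωB97M-V/def2-TZVP gives -117.5 kcal/mol, 0.3 kcal/mol away, inside the margin.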